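Seeing `[BH3-:4][NH3+:6].C[C@H](c1ccc(Br)cc1)[CH:5]=[O:7]>>[BH2:4][NH2:6].C[C@H](c1ccc(Br)cc1)[CH2:5][OH:7]`, the forecaster thought that boron should send H4 to C5 as a hydride, while nitrogen should send H6 to O7 as a proton.

The step drawn here, read from left to right, is a transfer of two hydrogens from an amine borane to a carbonyl group.

What do the structures themselves show? Partner A is `[BH3-:4][NH3+:6]`, which bears H6, B4, N6 and H4, and partner B is `C[C@@H]([CH:5]=[O:7])c1ccc(Br)cc1`, which bears C5 and O7. In the drawing, B4 carries a formal negative charge and N6 a formal positive one. C5 is the aldehyde carbon, and its neighbour carries a methyl group and a bromophenyl ring. Two bonds form, H6-O7 and H4-C5, and two break, H6-N6 and B4-H4. C5-O7 drops to a single bond.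

How high should the barrier be? The forecaster reasoned that the height would be set mainly by the cost of stretching B4-H4 and building up charge on the carbonyl. It judged the carbonyl to be of ordinary reactivity. It thought the alkyl branch only mildly electron-releasing and the aryl ring one bond removed. The forecaster assumed that the bromine sat too far off to matter much. It concluded with one figure for the barrier above the encounter complex.

What should the transition state look like? The forecaster expected the hydride transfer to lead and the proton transfer to lag. It expected H4-C5 to be well advanced at the transition state. H6-N6 should be stretched only modestly, with the proton still largely on nitrogen. The forecaster pictured the hydride half as about central and the proton half as early, and it concluded that the transition state as a whole would be central.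

Now the height of the pass. Unless something else is named, an energy here is an electronic energy at ωB97M-V/def2-TZVP on geometries from B3LYP-D3(BJ)/def2-SVP in the gas phase, and a barrier is counted from the complex of the two partners. The calculation gives a barrier of 12.9 kcal/mol in electronic energy above the complex of the two partners at ωB97M-V/def2-TZVP//B3LYP-D3(BJ)/def2-SVP in the gas phase. The blind forecast of 19.0 kcal/mol for the barrier in electronic energy above the complex of the two partners at ωB97M-V/def2-TZVP//B3LYP-D3(BJ)/def2-SVP in the gas phase lies 6.1 kcal/mol over the calculated value. Past the saddle point comes a reaction energy in electronic energy between the minima at the two ends of the path at ωB97M-V/def2-TZVP//B3LYP-D3(BJ)/def2-SVP in the gas phase that comes to -19.7 kcal/mol.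

What does reaching the saddle-point shape cost each partner? The electronic distortion energy of partner A at B3LYP-D3(BJ)/def2-SVP in the gas phase, 19.2 kcal/mol, is larger than that of partner B, 16.3 kcal/mol. The contact between them brings an electronic interaction energy of -39.9 kcal/mol between the two distorted partners at the transition state at B3LYP-D3(BJ)/def2-SVP in the gas phase.

Which pair of frontier orbitals lies closer? The gap from the HOMO of partner B to the LUMO of partner A at B3LYP-D3(BJ)/def2-SVP, 6.7 eV, is larger than the gap from the HOMO of partner A to the LUMO of partner B at B3LYP-D3(BJ)/def2-SVP, 6.4 eV.

Where do the atoms stand at the saddle point? At the carbon end, the optimised structure has H4-C5 measuring 1.38 Å at the transition state. The forecast of 1.45 Å for H4-C5 is 0.07 Å longer than the calculated value and counts as a hit. The product end of the path has H4-C5 measuring 1.11 Å at the product end of the path. On the boron side of the same hydrogen, the path opens with B4-H4 measuring 1.23 Å at the reactant end of the path, and the saddle point shows B4-H4 measuring 1.37 Å at the transition state.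

And the other hydrogen? The path opens with H6-N6 measuring 1.03 Å at the reactant end of the path. The optimised saddle point has H6-N6 measuring 1.14 Å at the transition state. The forecast of 1.14 Å for H6-N6 is exactly the calculated value and counts as a hit. On the oxygen side, the same structure shows H6-O7 measuring 1.39 Å, and the path closes with H6-O7 measuring 0.97 Å at the product end of the path.

How far have the bonds come at the saddle point? By bond order is meant the Wiberg bond order in the IAO basis, by charge the IAO charge, at B3LYP-D3(BJ)/def2-SVP. The computed orders include a bond order of 1.38 for C5-O7 at the transition state and a bond order of 0.91 for B4-N6. Around H4, H4-C5 has made 46% of its change in bond order, and B4-H4 has made 48% of its change in bond order. Around H6, H6-O7 has made 29% of its change in bond order, and H6-N6 has made 29% of its change in bond order. The four forming and breaking bonds have made 38% of their change in bond order on average, with a synchronicity of 0.84 at the transition state. The blind forecast that the transition state would be central does not hold: the saddle point is early.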